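`[CH:5]#[N+:2][S-:7].CO[C@H](C)[CH:6]=[O:4]`

You have two bonds to make here, C5-C6 and S7-O4, and two molecules to make them from: `[CH:5]#[N+:2][S-:7].CO[C@H](C)[CH:6]=[O:4]>>CO[C@H](C)[C@H:6]1[CH:5]=[N:2][S:7][O:4]1`. As drawn, from left to right, this step is a 1,3-dipolar cycloaddition of a nitrile sulfide to a carbonyl group. This way round is one of two ways in which these two partners could add; calculation alone does not settle which way such partners take in an experiment. What do you have on the left? One molecule is the nitrile sulfide, a chain of three heavy atoms: C5 carries one hydrogen and a triple bond to N2, N2 has the formal positive charge, and S7 has the formal negative charge. The other molecule is an aldehyde: C6 carries one hydrogen and a double bond to O4, and its remaining neighbour is a carbon bearing a methoxy group and a methyl group. And on the right? You have one neutral molecule, with C5-C6 and S7-O4 as new bonds in a five-membered ring of C6, C5, N2, S7 and O4. What is gone? No pair of atoms loses its bond outright: C5-N2 drops to a double bond, and C6-O4 drops to a single bond. In the product as drawn, C6 is a stereocentre. A reaction energy is the difference between the separate, relaxed molecules of the two sides; the energies are electronic, in the gas phase; both levels are run on one set of geometries, from B3LYP-D3(BJ)/def2-SVP. At B3LYP-D3(BJ)/def2-SVP this step's reaction energy is -20.0 kcal/mol; at B3LYP-D3(BJ)/def2-TZVP it is -21.1 kcal/mol, a shift of -1.1 kcal/mol. In this class, with 63 steps counted, the median shift is +2.9 kcal/mol, with eight of ten between +2.2 kcal/mol and +3.5 kcal/mol; this step, not one of those counted, lies under that span. For a further step in this class, the reaction energy at B3LYP-D3(BJ)/def2-TZVP is estimated as the one at B3LYP-D3(BJ)/def2-SVP plus 2.9 kcal/mol, allowing 0.7 kcal/mol (how far that span reaches from its median); the margin is on the shift between the two levels alone, not on how accurate either level is. Worked on this step, -20.0 kcal/mol plus 2.9 kcal/mol makes -17.1 kcal/mol; at B3LYP-D3(BJ)/def2-TZVP the calculation gives -21.1 kcal/mol; the difference, 4.0 kcal/mol, is outside the margin. B3LYP-D3(BJ)/def2-TZVP puts this step's reaction energy too high: on the same geometries ωB97M-V/def2-TZVP gives -29.8 kcal/mol.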